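`CC(C)[C:3]1=[CH:8][CH2:4][C:1](=O)[O:9][C@H:7]1C`

The bonds to be made and broken, C4-C1, C7-O9, C4-C8, C3-C7, O9-C1 and C8-C3, are read off the labelled reaction `CC(C)[C:3]1=[CH:8][CH2:4][C:1](=O)[O:9][C@H:7]1C>>CC(C)/[C:3]([CH:8]=[CH2:4])=[CH:7]\C.O=[C:1]=[O:9]`. As drawn, from left to right, this step is a retro-hetero-Diels-Alder loss of carbon dioxide from a 3,6-dihydro-2-pyranone to a diene. The reactant is a six-membered ring of five carbon atoms and one oxygen atom, with C1, O9, C7, C3, C8 and C4 in sequence around it. C1 is the carbonyl carbon of a cyclic ester: it carries an exocyclic oxygen, has a single bond to the ring oxygen O9, and is joined to the methylene carbon C4. O9 links C1 to C7. C7 is a stereocentre bearing one hydrogen and a methyl group. C3 bears an isopropyl group and forms the ring's one carbon-carbon double bond, C8-C3, with C8, which bears one hydrogen. C4 carries two hydrogens and stands between C8 and C1. Two bonds break, C4-C1 and C7-O9, both of them single bonds of the ring. C1 and O9 leave the ring as one unit, with the exocyclic oxygen still on C1, and O9-C1 rises to a double bond. C8-C3 drops to a single bond, while C4-C8 and C3-C7 each rise to a double bond. No hydrogen atom changes its carbon. The products are carbon dioxide, in which C1 bears two doubly bonded oxygen atoms, and an open-chain diene, in which C4 is a methylene end, C3 carries the isopropyl group, and C7, a stereocentre no longer, carries its methyl group on a new double bond.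

On geometries from B3LYP-D3(BJ)/def2-SVP throughout: electronic energies in the gas phase, with barriers from the reactant at its lowest located minimum. At B3LYP-D3(BJ)/def2-SVP this step's barrier is 36.9 kcal/mol, at B3LYP-D3(BJ)/def2-TZVP 34.0 kcal/mol: a move by -2.9 kcal/mol. Eight of ten of the 476 steps of its class computed alike show a move between -3.5 kcal/mol and -2.3 kcal/mol, with a median of -2.9 kcal/mol: this step lies inside that span. What to allow for on a next step of this class computed alike: 0.6 kcal/mol around the barrier at B3LYP-D3(BJ)/def2-SVP with the class's median added, as in eight of ten or more of these steps. For this step too the sum came within the allowance: 34.0 kcal/mol, 0.0 kcal/mol from its barrier at B3LYP-D3(BJ)/def2-TZVP. This step's barrier is better taken from ωB97M-V/def2-TZVP, which on the same geometries gives 43.0 kcal/mol.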